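What the forecaster had in this case was limited to the structures, the bonds that change, the level, the medium and the question asked; no number of the calculation reached it. The step as drawn is `CC(C)(C)[C:8]1=[CH:4][CH:1]=[CH:9][C:2](C)(C)[S:3]1>>CC(C)(C)[C:8](/[CH:4]=[CH:1]\[CH:9]=[C:2](C)C)=[S:3]`. As drawn, from left to right, this step is a six-electron ring opening of a 2H-thiopyran, in which the bond from sulfur to the saturated ring carbon breaks, to an open-chain thiocarbonyl compound with a cis middle double bond. The drawn reactant is a six-membered ring. In it, S3 is joined to C2 and to C8. C2 is the saturated ring carbon and carries two methyl groups, while C8 carries the tert-butyl group. Read from the drawing, S3-C2 breaks, S3-C8, C2-C9 and C1-C4 rise to double bonds, and C9-C1 and C4-C8 drop to single bonds.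

From these structures alone, the forecaster reasoned that the bond from sulfur to the tertiary carbon C2 would be long and polarizable. The forecaster judged that a carbon-sulfur double bond would be a poor bond next to the delocalization of the ring, and that the open chain would lie above the ring. The forecaster concluded that the transition state would be late and would resemble the product more than the reactant. S3-C2 should then be clearly stretched at the top of the barrier, and the forecaster fixed on a figure for that distance. The forecaster argued that the weaker sulfur partners would raise the barrier over that of an oxygen ring, and that a concerted, orbital-allowed path would keep it in check. A figure for the barrier was attached to that reasoning as well.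

The calculation locates a transition state with a single imaginary frequency of 272i cm-1, and the path has a single stage. The first question concerns the geometry of the breaking bond, which starts with S3-C2 measuring 1.86 Å at the reactant end of the path. The optimised structure on top of the barrier has S3-C2 measuring 2.62 Å at the transition state. The forecast of 2.35 Å for S3-C2 was 0.27 Å too short.

A length alone leaves open how the electrons have moved, and the next evidence comes from bond orders and charges. By bond order is meant the Wiberg bond order in the IAO basis, by charge the IAO charge, at B3LYP-D3(BJ)/def2-SVP. On the sulfur side of the breaking bond, the calculation sets a charge of 0.12 e on S3 at the reactant end of the path beside a charge of -0.10 e on S3 at the transition state. The carbon side has a charge of -0.01 e on C2 at the reactant end of the path beside a charge of 0.13 e on C2 at the transition state. The saddle point has a bond order of 0.28 for S3-C2, and S3-C2 has made 72% of its change in bond order. Around the rest of the ring, the computed structure has a bond order of 1.51 for S3-C8, a bond order of 1.45 for C2-C9 and a bond order of 1.45 for C1-C4. The two remaining bonds of the chain show a bond order of 1.37 for C9-C1 and a bond order of 1.34 for C4-C8. The blind forecast that the transition state would be late holds: the transition state is late.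

That leaves the energies of the step. For these, here the level is PBE0-D3(BJ)/def2-SVP//B3LYP-D3(BJ)/def2-SVP in the gas phase, energies are told in electronic energy and a barrier is measured from the minimum at the reactant end of the path, save where something else is named. The ring opening as a whole carries a reaction energy of 23.5 kcal/mol in electronic energy between the minima at the two ends of the path at PBE0-D3(BJ)/def2-SVP//B3LYP-D3(BJ)/def2-SVP in the gas phase. The climb to the transition state comes out as a barrier of 29.9 kcal/mol in electronic energy above the minimum at the reactant end of the path at PBE0-D3(BJ)/def2-SVP//B3LYP-D3(BJ)/def2-SVP in the gas phase. The blind forecast of 30.0 kcal/mol for the barrier in electronic energy above the minimum at the reactant end of the path at PBE0-D3(BJ)/def2-SVP//B3LYP-D3(BJ)/def2-SVP in the gas phase was 0.1 kcal/mol too high, which counts as a hit.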